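In the reaction `COC(=O)[C:5]1=[CH:7][CH:3]=[CH:2][CH2:1][S:6]1>>COC(=O)[C:5](/[CH:7]=[CH:3]\[CH:2]=[CH2:1])=[S:6]`, a methyl ester group stands on C5, the ring carbon bonded to S6 and doubly bonded to C7. The step drawn here, read from left to right, is a six-electron ring opening of a 2H-thiopyran, in which the bond from sulfur to the saturated ring carbon breaks, to an open-chain thiocarbonyl compound with a cis middle double bond. The reactant ring has six atoms, S6, C5, C7, C3, C2 and C1, in that order around the ring. Its two carbon-carbon double bonds are C7-C5 and C2-C3, and the single bond C3-C7 links them. C1 is the methylene carbon, with two hydrogens, and it joins S6 to C2; C7, C3 and C2 carry one hydrogen each. S6 carries no substituent and has C5 and C1 as its two neighbours. When S6-C1 breaks, the ring opens. S6-C5 rises to a double bond, and C5 now bears a thiocarbonyl sulfur beside the ester group. C7-C5 drops to a single bond, as does C2-C3. C3-C7 rises to a double bond, and C1-C2 rises to a double bond, which leaves C1 as the methylene end of the open chain. Barriers from the reactant at its lowest located minimum, in electronic energy, in the gas phase, on geometries optimised at B3LYP-D3(BJ)/def2-SVP. Between B3LYP/def2-SVP and B3LYP-D3(BJ)/def2-SVP this step's barrier moves by +0.1 kcal/mol: from 28.4 kcal/mol to 28.5 kcal/mol. In its class, 290 steps computed alike, the same change comes to +0.1 kcal/mol in the median and to between -0.1 kcal/mol and +0.5 kcal/mol in eight of ten: this step lies inside that span. The class's median move, +0.1 kcal/mol, is slight, and the allowance is what counts; the B3LYP-D3(BJ)/def2-SVP barrier of a next step computed alike is estimated from its B3LYP/def2-SVP barrier by adding the class's median, and 0.4 kcal/mol is the allowance: in eight of ten cases or more a counted step stayed within the allowance. With no median added, this step's two barriers, 28.4 kcal/mol and 28.5 kcal/mol, are 0.1 kcal/mol apart; adding the median gives 28.5 kcal/mol and leaves 0.0 kcal/mol: within the allowance. This step is itself among the 290 steps counted. On the same geometries the more reliable ωB97M-V/def2-TZVP gives this step a barrier of 35.8 kcal/mol.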